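`[CH2:9]=[CH:2][CH:1]=[CH2:5].O=C[C:8](Br)=[CH2:7]`

Student: How high is the barrier for this cycloaddition, and what do the other levels of theory give for it?

Tutor: Begin with the bonds. Two new single bonds have to be made: C9-C7 forms and C5-C8 forms. The diene `[CH2:9]=[CH:2][CH:1]=[CH2:5]` offers its two methylene ends, C9 and C5. The other molecule, `O=C[C:8](Br)=[CH2:7]`, offers its methylene carbon C7 and the carbon C8, which carries both the bromine atom and the aldehyde group. Within the diene, C9-C2 drops to a single bond, C1-C5 drops to a single bond, and the middle bond C2-C1 rises to a double bond. In the second molecule, C7-C8 drops to a single bond. What results is `O=C[C@@:8]1(Br)[CH2:5][CH:1]=[CH:2][CH2:9][CH2:7]1`, a six-membered carbon ring in which C8 has become a stereocentre.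

At the saddle point the reacting atoms form a ring of six atoms, the diene is s-cis and the approach is exo. That saddle point, like the minima on both sides, was optimised at B3LYP-D3(BJ)/def2-SVP in the gas phase; every other level enters as a single point on those geometries.

Now your question can be split up. How high is the climb at the level that found the geometries? What does each further level make of it? How much energy does the reaction set free at each level?

One convention before any energy: energies are given in electronic energy at B3LYP-D3(BJ)/def2-SVP in the gas phase, unless something else is named, and a barrier is counted from the separated molecules. For the climb, the optimised structures yield a 9.3 kcal/mol barrier in electronic energy above the separated molecules at B3LYP-D3(BJ)/def2-SVP in the gas phase. Changing the level while keeping the basis set, we get a 7.3 kcal/mol barrier in electronic energy above the separated molecules at PBE0-D3(BJ)/def2-SVP//B3LYP-D3(BJ)/def2-SVP in the gas phase. Next comes a 9.9 kcal/mol barrier in electronic energy above the separated molecules at PBE0-D3(BJ)/def2-TZVP//B3LYP-D3(BJ)/def2-SVP in the gas phase. The remaining level returns a 13.5 kcal/mol barrier in electronic energy above the separated molecules at ωB97X-D/def2-SVP//B3LYP-D3(BJ)/def2-SVP in the gas phase.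

The reaction energies go in the same order. The calculation finds a reaction energy of -48.7 kcal/mol in electronic energy between the separate, relaxed molecules of the two sides at B3LYP-D3(BJ)/def2-SVP in the gas phase. Then there is a reaction energy of -58.6 kcal/mol in electronic energy between the separate, relaxed molecules of the two sides at PBE0-D3(BJ)/def2-SVP//B3LYP-D3(BJ)/def2-SVP in the gas phase. After it stands a reaction energy of -52.0 kcal/mol in electronic energy between the separate, relaxed molecules of the two sides at PBE0-D3(BJ)/def2-TZVP//B3LYP-D3(BJ)/def2-SVP in the gas phase. The series closes with a reaction energy of -55.3 kcal/mol in electronic energy between the separate, relaxed molecules of the two sides at ωB97X-D/def2-SVP//B3LYP-D3(BJ)/def2-SVP in the gas phase.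

Now the shifts of the barrier, level by level. Set against B3LYP-D3(BJ)/def2-SVP, PBE0-D3(BJ)/def2-SVP//B3LYP-D3(BJ)/def2-SVP lowers the barrier, counted from the separated molecules, by 2.0 kcal/mol, both in electronic energy in the gas phase. Set against B3LYP-D3(BJ)/def2-SVP, PBE0-D3(BJ)/def2-TZVP//B3LYP-D3(BJ)/def2-SVP moves the barrier, counted from the separated molecules, by 0.6 kcal/mol, which counts as about the same, both in electronic energy in the gas phase. Set against B3LYP-D3(BJ)/def2-SVP, ωB97X-D/def2-SVP//B3LYP-D3(BJ)/def2-SVP raises the barrier, counted from the separated molecules, by 4.2 kcal/mol, both in electronic energy in the gas phase.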